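Bonds to sort out in `FC(F)[C:2]#[N+:5][S-:1].C/[CH:8]=[N:4]/c1ccc(F)cc1>>C[C@@H:8]1[C:2](C(F)F)=[N:5][S:1][N:4]1c1ccc(F)cc1`: C2-C8, S1-N4, C2-N5 and C8-N4. The step drawn here, read from left to right, is a 1,3-dipolar cycloaddition of a nitrile sulfide to an imine. This way round is one of two ways in which these two partners could add; calculation alone does not settle which way such partners take in an experiment.

Left side, two molecules. The nitrile sulfide `FC(F)[C:2]#[N+:5][S-:1]` has its reacting atoms in an open chain, C2, N5 and S1, with a triple bond C2-N5, a formal plus charge on N5 and a formal minus charge on the terminal S1. A difluoromethyl group stands on C2. The imine `C/[CH:8]=[N:4]/c1ccc(F)cc1` has its double bond at C8-N4; C8 carries a methyl group and one hydrogen, and N4 carries a para-fluorophenyl ring.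

Right side, one molecule: `C[C@@H:8]1[C:2](C(F)F)=[N:5][S:1][N:4]1c1ccc(F)cc1`, a five-membered ring made of S1, N5, C2, C8 and N4. Every atom of both molecules is in the product, and no bond is cut outright. C2-C8 forms, joining the nitrile carbon to the imine carbon. S1-N4 forms too, joining the sulfur end to the imine nitrogen. C2-N5 is drawn triple on the left and double on the right, and C8-N4 drops to a single bond. Neighbour count, worth keeping in mind: C2 goes from two neighbours to three, and C8 from three to four. N4 now holds three single bonds, the new one to S1 among them. Both formal charges are gone on the right. C8 is a stereocentre in the product, drawn as one configuration.

Throughout this class two molecules become one; the two reaction energies told here are taken between the separate, relaxed molecules of the two sides, as the product side's energy less the reactant side's; the geometries, the harmonic frequencies and the energies all come from one level, B3LYP-D3(BJ)/def2-SVP in the gas phase; free energies are for ideal gases at 298.15 K, each species at 1 atm. This step's reaction energy is -35.2 kcal/mol in electronic energy and -16.5 kcal/mol in free energy: a correction of +18.7 kcal/mol. +16.0 kcal/mol is the entropy term by itself: two freely moving molecules have become one, which trades translation and rotation for vibration; the remaining +2.7 kcal/mol of the correction comes from zero-point energy and thermal enthalpy. Over all 22,021 computed steps in which two molecules become one, whatever their class, none larger than 28 non-hydrogen atoms, the correction has a median of +18.1 kcal/mol, and four in five lie between +16.1 kcal/mol and +19.7 kcal/mol; without a class to go by, the estimate is the electronic reaction energy plus 18.1 kcal/mol, give or take 2.0 kcal/mol. The margin is too narrow for some kinds of joining, though, whose correction is only about 15 kcal/mol. In this class by itself 69 steps are counted: a median correction of +17.5 kcal/mol, with four in five from +15.9 kcal/mol to +18.8 kcal/mol; the step told here stands inside that range. On a further step of the class the estimate of the reaction energy in free energy is its electronic reaction energy plus 17.5 kcal/mol, give or take 1.6 kcal/mol, as far as that range reaches from the median; the two margins come from how far the corrections scatter; the error of the level itself is in neither. For this step the count of molecules alone leads to -17.1 kcal/mol, the calculation to -16.5 kcal/mol: a gap of 0.6 kcal/mol, inside the count's margin of 2.0 kcal/mol. The class's rule on this step: -35.2 kcal/mol plus 17.5 kcal/mol gives -17.7 kcal/mol, 1.2 kcal/mol from the computed -16.5 kcal/mol, inside the class's margin of 1.6 kcal/mol; the nearer estimate is the coarser one. With the geometries unchanged, a better level, ωB97M-V/def2-TZVP, gives this step an electronic reaction energy of -43.8 kcal/mol.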